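`CC(=O)c1ccc([N:8]2[CH2:4][CH2:6][C:5]2=O)cc1`

Four bonds have to change in this step, C6-C5, C4-N8, C6-C4 and N8-C5, and all four stand in the reaction as drawn: `CC(=O)c1ccc([N:8]2[CH2:4][CH2:6][C:5]2=O)cc1>>CC(=O)c1ccc([N:8]=[C:5]=O)cc1.[CH2:4]=[CH2:6]`.

What is the starting molecule? The reactant `CC(=O)c1ccc([N:8]2[CH2:4][CH2:6][C:5]2=O)cc1` is a beta-lactam, and its four-membered ring runs from N8 to C4, on to C6, on to C5 and back to N8. All four ring bonds are drawn as single bonds. C5 is the carbonyl carbon of the lactam.

What comes out at the other end? The first product, `CC(=O)c1ccc([N:8]=[C:5]=O)cc1`, is an isocyanate: N8 is doubly bonded to C5, and C5 is doubly bonded to its oxygen. The second product, `[CH2:4]=[CH2:6]`, is ethene, and its two carbons are C4 and C6.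

As drawn, from left to right, this step is a [2+2] cycloreversion of a beta-lactam to an alkene and an isocyanate.

Which bonds are lost, and which ones change in order? C6-C5 breaks, and C4-N8 breaks. These two bonds share no atom, and they lie on opposite edges of the ring. C6-C4 rises to a double bond, and N8-C5 rises to a double bond. The ring is thus cut into two pieces of two atoms each, one holding C4 and C6, the other holding N8 and C5. Each of the four ring atoms stays bonded to exactly one of its former ring neighbours.

What does this step carry at the reacting atoms? N8 bears a benzene ring, and an acetyl group sits on that benzene ring at the position opposite N8. C5 bears the carbonyl oxygen, and the same oxygen is the terminal atom of the isocyanate group in the product. C4 and C6 are methylene groups, each with two hydrogens and with no further substituent. The benzene ring and the acetyl group are drawn unchanged on both sides of the arrow.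

Where on the path from the beta-lactam to the two products does the saddle point lie, and where does that place this step among the others of its class?

How far a bond has come means the share that it has made of its change in Wiberg bond order between the path's two ends; energies are electronic, at B3LYP-D3(BJ)/def2-SVP, in the gas phase, counted from the minimum at the reactant end of the path.

58.5 kcal/mol is the barrier, +17.7 kcal/mol the reaction energy.

The saddle point in numbers: C6-C5 1.91 Å (bond order 0.45) and C4-N8 2.27 Å (bond order 0.20).

The 34 steps of its class, computed alike, have a median of 66% for how far the two breaking bonds have come at the saddle point, and eight of ten lie between 55% and 66%; here it is 66% on the mean: this step lies at the upper edge of that span.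

Of these steps the half with a reaction energy of +13.8 kcal/mol or under has its saddle points at a median of 62%, the other half at 66%: in this class the two halves do not part clearly; this step is of the more uphill half.

From class to class: of the 87 classes computed alike, the third whose median reaction energies are the most downhill (-107.9 kcal/mol to -31.5 kcal/mol) has its classes' saddle points at a median of 27%, the middle third 39%, the third at the uphill end (-9.5 kcal/mol to +39.7 kcal/mol) 51%; this step's class, at +13.8 kcal/mol, is of the last third; for related steps textbooks know this direction, the more downhill the earlier the saddle point, as the Hammond postulate.

Over the steps of this step's class the bond in C6-C5's place is the further along at the saddle point in 0 of every 100, the one in C4-N8's place in 94; in 6 the two are level or no call can be made; in this step C4-N8 is the further along.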